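`FC(F)(F)[C:7]1=[CH:4][C@@H:6](C2CC2)[O:3]1>>FC(F)(F)[C:7](/[CH:4]=[CH:6]/C1CC1)=[O:3]`

`O=[N+]([O-])c1cccc([C@@H:6]2[CH:4]=[C:7](C(F)(F)F)[O:3]2)c1>>O=[N+]([O-])c1cccc(/[CH:6]=[CH:4]/[C:7](C(F)(F)F)=[O:3])c1`

Read from left to right, both reactions drawn here are of one class: each is a four-electron ring opening of a 2H-oxete.

Both reactions share one reacting core. Each reactant is a four-membered ring of one oxygen and three carbons, holding one carbon-carbon double bond. In the labelled drawings the ring runs O3, C7, C4, C6 and back to O3. C7 carries the trifluoromethyl group and is double-bonded to C4, which bears one hydrogen. C6 is the saturated ring carbon and a drawn stereocentre, with one hydrogen and one other group. In both reactions one bond breaks, O3-C6, and no bond forms. The ring opens at that bond. O3-C7 rises to a double bond, C4-C6 rises to a double bond, and C7-C4 drops to a single bond. The one group that is changed is the other group on C6. It stands directly on an atom of the breaking bond, which is also an end of the C4-C6 double bond in the product. In the cyclopropyl member it is a cyclopropyl ring joined through one of its carbons. In the 3-nitrophenyl member it is a benzene ring joined through one of its carbons, with the nitro group meta to that carbon, away from the reacting atoms. The products are open-chain trifluoromethyl ketones: C7 is the carbonyl carbon, and the C4-C6 double bond, drawn E, joins it to the cyclopropyl group in the one case and to the 3-nitrophenyl group in the other.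

Gaps of 1.0 kcal/mol or less are left uncalled; one set of geometries, from B3LYP-D3(BJ)/def2-SVP, serves both levels; the zero of both barriers is the reactant at its lowest located minimum; the barriers are given in electronic energy, in the gas phase. At M06-2X/def2-TZVP one finds a barrier of 22.4 kcal/mol for the cyclopropyl member and of 23.8 kcal/mol for the 3-nitrophenyl member; the gap is 1.4 kcal/mol, and the lower barrier is the cyclopropyl member's. For the cyclopropyl member the barrier at ωB97M-V/def2-TZVP is 20.4 kcal/mol, for the 3-nitrophenyl member it is 21.3 kcal/mol, a gap of 0.9 kcal/mol: too close to call. From M06-2X/def2-TZVP to ωB97M-V/def2-TZVP the cyclopropyl member's barrier moves by -2.0 kcal/mol and the 3-nitrophenyl member's by -2.5 kcal/mol; taken as the 3-nitrophenyl member's barrier less the cyclopropyl member's, the gap is +1.4 kcal/mol at M06-2X/def2-TZVP and +0.9 kcal/mol at ωB97M-V/def2-TZVP, a move of 0.5 kcal/mol. Across 368 counted pairs of 264 reactions in this class, the sizes of the moves have these medians: 2.6 kcal/mol for a barrier, 0.2 kcal/mol for a gap; for eight of ten gaps the move is 0.4 kcal/mol or less; of the 296 pairs whose gap is called at M06-2X/def2-TZVP, the order at ωB97M-V/def2-TZVP is the same in 288, the reverse in none and too close to call in 8; this pair is among those counted. As for a further pair of this class, the estimate of the gap at ωB97M-V/def2-TZVP is the gap at M06-2X/def2-TZVP, to within 0.4 kcal/mol in eight cases of ten; the barriers themselves move at least twice as far: 2.6 kcal/mol in the median against 0.2 kcal/mol; what is counted is what the change of level does to a pair's gap, not the error of either level. The gap of this pair moves by 0.5 kcal/mol, which lies beyond the 0.4 kcal/mol that covers eight cases of ten; the cyclopropyl member has the lower barrier at M06-2X/def2-TZVP; at ωB97M-V/def2-TZVP the two are too close to call.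

How often such an estimate holds was counted on some computed cases of the class; for further cases it may hold less often.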